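`[N-:2]=[N+:9]=[O:3].C[C:4]#[C:8]c1cccc(F)c1`

I look at the alkyne first. C4 carries a methyl group. C8 carries a phenyl ring, and that ring has a fluorine meta to the alkyne. The other partner is a row of three atoms: N2 at one end, N9 in the middle, O3 at the other end. N2 bears the formal negative charge and N9 the formal positive charge. Here is the step as drawn: `[N-:2]=[N+:9]=[O:3].C[C:4]#[C:8]c1cccc(F)c1>>C[c:4]1[n:2][n:9][o:3][c:8]1-c1cccc(F)c1`.

As drawn, from left to right, this step is a 1,3-dipolar cycloaddition of nitrous oxide to an alkyne.

I read the new bonds off the product. O3-C8 forms. N2-C4 forms. So two bonds form, and C4 and C8 stay bonded to each other. N9 stays between N2 and O3. At the saddle point the reacting atoms form a ring of five atoms.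

Now I settle where the structures come from. The saddle point and the minima on both sides were optimised at B3LYP-D3(BJ)/def2-SVP, in the gas phase. Every other level here is a single point on those structures.

Three things are open. How high is the barrier at each level? How far apart do the levels put it? What does each level give for the reaction energy?

I fix the terms before any number. The level is B3LYP-D3(BJ)/def2-SVP in the gas phase, the energies are given in electronic energy and a barrier is counted from the separated molecules, unless something else is named.

I begin where the structures were found. The calculation finds a barrier that comes to 24.8 kcal/mol in electronic energy above the separated molecules at B3LYP-D3(BJ)/def2-SVP in the gas phase.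

Now the other levels, one at a time. I start with the level that shares the basis set of the geometry's level. It gives a barrier that comes to 29.8 kcal/mol in electronic energy above the separated molecules at B3LYP/def2-SVP//B3LYP-D3(BJ)/def2-SVP in the gas phase. Next I keep the method of the geometry's level and change the basis set. The step now has a barrier that comes to 28.0 kcal/mol in electronic energy above the separated molecules at B3LYP-D3(BJ)/def2-TZVP//B3LYP-D3(BJ)/def2-SVP in the gas phase. Last comes a different functional with a different basis set. The step then shows a barrier that comes to 30.5 kcal/mol in electronic energy above the separated molecules at ωB97X-D/6-311+G(d,p)//B3LYP-D3(BJ)/def2-SVP in the gas phase.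

Now the reaction energies, in the same order. I start with a reaction energy that comes to -43.6 kcal/mol in electronic energy between the separate, relaxed molecules of the two sides at B3LYP-D3(BJ)/def2-SVP in the gas phase. Then comes a reaction energy that comes to -38.2 kcal/mol in electronic energy between the separate, relaxed molecules of the two sides at B3LYP/def2-SVP//B3LYP-D3(BJ)/def2-SVP in the gas phase. The third entry is a reaction energy that comes to -37.7 kcal/mol in electronic energy between the separate, relaxed molecules of the two sides at B3LYP-D3(BJ)/def2-TZVP//B3LYP-D3(BJ)/def2-SVP in the gas phase. The fourth is a reaction energy that comes to -43.3 kcal/mol in electronic energy between the separate, relaxed molecules of the two sides at ωB97X-D/6-311+G(d,p)//B3LYP-D3(BJ)/def2-SVP in the gas phase.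

Only now do I set each barrier against the one from the geometry's own level. I keep the order. Set against B3LYP-D3(BJ)/def2-SVP, B3LYP/def2-SVP//B3LYP-D3(BJ)/def2-SVP raises the barrier, counted from the separated molecules, by 5.0 kcal/mol; both barriers are in electronic energy in the gas phase. Next, set against B3LYP-D3(BJ)/def2-SVP, B3LYP-D3(BJ)/def2-TZVP//B3LYP-D3(BJ)/def2-SVP raises the barrier, counted from the separated molecules, by 3.2 kcal/mol; both barriers are in electronic energy in the gas phase. And for the last level, set against B3LYP-D3(BJ)/def2-SVP, ωB97X-D/6-311+G(d,p)//B3LYP-D3(BJ)/def2-SVP raises the barrier, counted from the separated molecules, by 5.7 kcal/mol; both barriers are in electronic energy in the gas phase.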